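Let us write the step on the board and take our time over it: `CC(=O)[N:1]=[S@@:3](c1ccccc1Cl)[CH2:6][C:8](C)=[CH2:5]>>CC(=O)[N:1]([CH2:5][C:8](C)=[CH2:6])[S:3]c1ccccc1Cl`. The forecaster pictured N1, S3, C6, C8 and C5 closing into one cycle at the transition state, and it expected both the forming and the breaking bond to be long there. The step drawn here, read from left to right, is a [2,3] rearrangement of an allyl sulfilimine to an N-allyl sulfenamide.

We can read the rest off the drawing. N1 carries the acetyl group and a double bond to S3. S3 also bears the ortho-chlorophenyl ring and C6, the methylene group on C8. C8 carries a methyl group and a double bond to the terminal methylene C5. C5-N1 forms and C6-S3 breaks, while N1-S3 and C5-C8 each drop to a single bond and C8-C6 rises to a double bond.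

Now we follow the forecaster through the substituents. The forecaster reasoned that the acetyl group would draw on the lone pair of N1 and make it a weaker nucleophile, which should raise the barrier. It argued that the sulfur-nitrogen unit of the reactant should be high in energy, and that the product with its amide nitrogen should be considerably more stable. The forecaster thought that the ortho-chlorophenyl group would stabilise negative charge on S3 and ease the loss of C6. It assumed that the methyl group on C8 would help the allyl unit to shift. The forecaster judged that these influences would combine into a single figure for the barrier. The forecaster concluded that a strongly downhill step should reach its transition state early. It expected C6-S3 to be stretched only part way, and it expected C5-N1 to stay long, with the allyl unit only partly shifted.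

Now we turn to the calculation and begin with the height of the step. Energies are given in electronic energy at ωB97M-V/def2-TZVP//B3LYP-D3(BJ)/def2-SVP in the gas phase and a barrier is counted from the minimum at the reactant end of the path, unless something else is named. The climb comes out as a barrier of 20.6 kcal/mol at ωB97M-V/def2-TZVP//B3LYP-D3(BJ)/def2-SVP in the gas phase, in electronic energy, above the minimum at the reactant end of the path. The blind forecast of 21.0 kcal/mol for the barrier in electronic energy above the minimum at the reactant end of the path at ωB97M-V/def2-TZVP//B3LYP-D3(BJ)/def2-SVP in the gas phase proved 0.4 kcal/mol too high, which counts as a hit. For the step as a whole, we write down a reaction energy of -20.6 kcal/mol at ωB97M-V/def2-TZVP//B3LYP-D3(BJ)/def2-SVP in the gas phase, in electronic energy, between the minima at the two ends of the path.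

Let us go to the distances, starting with the bond that breaks. The calculation gives C6-S3 measuring 1.88 Å at the reactant end of the path, and then C6-S3 measuring 2.51 Å at the transition state. The forecast of 2.35 Å for C6-S3 proved 0.16 Å too short. On the other side of the board we have the forming bond, and here we write the product value beside the one we want, with C5-N1 measuring 1.47 Å at the product end of the path and C5-N1 measuring 2.34 Å at the transition state. The forecast of 2.15 Å for C5-N1 proved 0.19 Å too short.

Distances alone leave us short of a description of the bonding, so we add a second column to the board. The charges are IAO charges and the bond orders are of Wiberg's kind, in the IAO basis, at B3LYP-D3(BJ)/def2-SVP. For the two bonds that are drawn as changing, the optimised structure has a bond order of 0.25 for C5-N1 at the transition state and a bond order of 0.31 for C6-S3. Within the allyl carbons, we note a bond order of 1.43 for C8-C6 and a bond order of 1.49 for C5-C8. On sulfur, the charges pair up as S3 with a charge of 0.87 e at the reactant end of the path and S3 with a charge of 0.57 e at the transition state. On nitrogen, we set N1 with a charge of -0.71 e at the reactant end of the path beside N1 with a charge of -0.57 e at the transition state.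

How does the path get there? The path runs in one stage, and along the path C6-S3 changes before C5-N1. How far has each bond come? C5-N1 has covered 26% of the way to its product bond order at the transition state, and C6-S3 has covered 63% of the way to its product bond order. C6-S3 is further along than C5-N1 at the transition state, and the calculation assigns a synchronicity of 0.58 at the transition state. On average the two forming and breaking bonds stand at 44% of their change in bond order at the transition state. The blind forecast that the transition state would be early does not hold: the saddle point is central.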